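Every bond stays in place on both sides of the step, and every atom keeps its neighbours, in each of the two molecules treated here. Case A, `[CH3:8][c:1]1[c:5]([cH:2]ccc1)-[c:6]1[n:7]c(CCC)[nH][c:3]1-[c:4]1ncccc1`, is built on an imidazole ring, with a propyl chain on the carbon between the ring nitrogens. Case B, `c1c[c:16](-[c:9]2oc([n:14][c:13]2-[c:15]2[cH:12]ccc[c:10]2[F:11])CCC(O)=O)ccc1`, is built on an oxazole ring, with a propanoic acid chain on the carbon between the ring oxygen and the ring nitrogen. Each shows a rotation around the bond that joins two aromatic rings, by way of the flat form. Each axis joins a benzene ring to an azole carbon that has a ring nitrogen on its one side and a ring carbon on the other. The drawings part at that ring carbon's substituent, a pyridine ring attached through the carbon beside its nitrogen in case A and a phenyl ring in case B, and at the substituent on the benzene ring. Energies and structures were taken from OrbMol v2, a neural network potential. The atoms around the axis of case A come first. Next to the axis of case A, C1 bears a methyl group, C2 bears a hydrogen, C3 bears an aryl ring and N7 is bare. At the transition state C1 of case A faces N7 and C2 faces C3. The twist of one ring against the other of case A goes from about 65° in the first minimum to 17° at the saddle point and to about 70° in the second minimum. On the edge where C1 of case A faces N7, the closest contact at the saddle point is H8···N7 at 2.53 Å. C3-C4 is the bond from the imidazole to the pyridine ring. A turn about C3-C4 of case A comes with the motion. Gas-phase electronic energy is meant, measured from the first minimum. The path passes through a saddle point 10.3 kcal/mol above the start for case A. Each barrier comes from one starting conformer only. End minus start of case A is 0.2 kcal/mol, too little to call one the lower. The atoms of case B read in the same order. Around C15-C13 of case B, C9 bears an aryl ring, N14 is bare, C10 bears a fluorine and C12 bears a hydrogen. Going through the plane brings C10 of case B past N14 and C12 past C9. The twist about C15-C13 of case B is about 55° in the first minimum, 5° at the transition state and about 55° in the second minimum. At the saddle point, where C10 of case B meets N14, F11···N14 is down to 2.67 Å. C9-C16 is the bond from the oxazole to the phenyl ring. A turn about C9-C16 of case B comes with the motion. The path from the first minimum calls for a climb of 4.7 kcal/mol to the saddle point for case B. End minus start of case B comes to 0.2 kcal/mol, and the two count as level. The potential aims to copy ωB97M-V in def2-TZVPD. Both energy profiles begin and finish at a minimum on either side of the plane. A single saddle point was computed in each molecule, and others may exist. Setting the saddle points side by side gives the comparison. From case B to case A the barrier goes up by 5.6 kcal/mol. Away from the axis the drawings part further, at the propyl and propanoic acid chains and at the ring atom bonded to C3 or C9. These are different molecules, so a gap in barrier need not come from the axis alone.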